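Here is the step on the board, and we take it slowly: `CC(C)c1cccc[n:8]1.[CH2:5]1[O:7][O:2]1>>CC(C)c1cccc[n+:8]1[O-:7].[CH2:5]=[O:2]`.

On seeing these structures the forecaster thought that the lone pair on N8 should act as a nucleophile toward O7.

The step drawn here, read from left to right, is an oxidation of a pyridine at nitrogen to its N-oxide by a dioxirane. Partner A is `CC(C)c1cccc[n:8]1`, which bears N8, and partner B is `[CH2:5]1[O:7][O:2]1`, which bears O2, C5 and O7.

Let us read the drawing before we go on. N8 stands in a six-membered ring, and the isopropyl group sits on the ring carbon next to it. O7, O2 and C5 make up a three-membered ring, and C5 carries two hydrogens. On the right of the arrow, N8 bears O7, with a formal positive charge on the nitrogen and a formal negative charge on the oxygen, while C5 and O2 remain joined to each other. So N8-O7 forms, O7-O2 breaks, O7-C5 breaks, and O2-C5 rises to a double bond.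

Now back to the forecaster, who had only this drawing to go on. It pictured N8 approaching along the extension of O7-O2 so that the lone pair would donate into the antibonding orbital of that bond. The forecaster reasoned that O7 leaving the ring would loosen O7-C5 as well. It judged that the bare hydrogens on C5 would make this ring a very eager electrophile. It also reasoned that the mild donation from the isopropyl group and the cost of its place beside N8 would roughly cancel. The forecaster expected a strongly exothermic step and therefore an early transition state. At that saddle point N8-O7 should still be long, and O7-C5 should have stretched only slightly past its ring value. The forecaster concluded that opening the ring should keep the electronic barrier above the complex low but not negligible.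

Let us leave all that on the left of the board and turn to the calculation. What kind of path do we have? The path has a single stage, and its saddle point carries a single imaginary frequency of 418i cm-1.

We begin with the ring bond to carbon. The optimised structure takes O7-C5 from an O7-C5 distance of 1.38 Å at the reactant end of the path to an O7-C5 distance of 1.45 Å at the transition state. For this bond, the forecast of 1.47 Å for O7-C5 is 0.02 Å longer than the calculated value and counts as a hit.

Now the new bond. The path ends with an N8-O7 distance of 1.28 Å at the product end of the path, and on the way there the saddle point has an N8-O7 distance of 1.79 Å at the transition state. The forecast of 2.05 Å for N8-O7 is 0.26 Å longer than the calculated value.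

The oxygen-oxygen bond comes next, running from an O7-O2 distance of 1.50 Å at the reactant end of the path to an O7-O2 distance of 1.94 Å at the transition state.

Lengths alone leave open how far each bond has come, so we need a second measure. By bond order is meant the Wiberg bond order in the IAO basis, by charge the IAO charge, at B3LYP-D3(BJ)/def2-SVP. On that measure the saddle point has an N8-O7 bond order of 0.51 at the transition state, an O7-O2 bond order of 0.44 and an O7-C5 bond order of 0.83. Beside them we write an O2-C5 bond order of 1.19.

Put as progress along each bond, O7-O2 has made 56% of its change in bond order. N8-O7 has made 41% of its change in bond order. O7-C5 has made 14% of its change in bond order. Ranking the three on the board, at the transition state, O7-O2 is further along than N8-O7, and at the transition state, O7-C5 is less advanced than N8-O7. The three forming and breaking bonds have made 37% of their change in bond order on average at the transition state. The blind forecast that the transition state would be early holds: the transition state is early.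

What does the motion across the saddle look like? Of the stretching of the three forming and breaking bonds in the imaginary mode, N8-O7 makes up 49%. For the bond to carbon, of the stretching of the three forming and breaking bonds in the imaginary mode, O7-C5 makes up 12%.

Where has the charge gone by this point? Partner A has given up 0.49 e of charge at the transition state, and partner B has taken up 0.49 e of charge at the transition state. On the nitrogen we compare N8 with a charge of -0.30 e at the reactant end of the path with N8 with a charge of -0.02 e at the transition state. On the oxygen that stays with carbon we compare O2 with a charge of -0.24 e at the reactant end of the path with O2 with a charge of -0.48 e at the transition state.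

That brings us to the energies, and we should fix the terms before writing any down. The setting, unless another is named: electronic energy, ωB97M-V/def2-TZVP//B3LYP-D3(BJ)/def2-SVP, the gas phase, with a barrier measured from the complex of the two partners. The account of the saddle point opens with 2.5 kcal/mol of electronic energy to distort partner A into its transition-state shape at B3LYP-D3(BJ)/def2-SVP in the gas phase. Next on the board comes 32.7 kcal/mol of electronic energy to distort partner B into its transition-state shape at B3LYP-D3(BJ)/def2-SVP in the gas phase. Facing these two entries stands an electronic interaction energy of -27.8 kcal/mol between the two distorted partners at the transition state at B3LYP-D3(BJ)/def2-SVP in the gas phase. Across the whole step the calculation has a -31.3 kcal/mol reaction energy in electronic energy between the minima at the two ends of the path at ωB97M-V/def2-TZVP//B3LYP-D3(BJ)/def2-SVP in the gas phase.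

How high is the climb itself? On the geometries optimised at B3LYP-D3(BJ)/def2-SVP, the saddle point's and those of the minima on both sides, the barrier in electronic energy above the complex of the two partners in the gas phase comes to 13.6 kcal/mol at B3LYP-D3(BJ)/def2-SVP, 13.3 kcal/mol at B3LYP-D3(BJ)/6-31G(d), 23.6 kcal/mol at M06-2X/6-311+G(d,p), 16.1 kcal/mol at PBE0-D3(BJ)/def2-TZVP and 22.6 kcal/mol at ωB97M-V/def2-TZVP. The blind forecast of 11.0 kcal/mol for the barrier in electronic energy above the complex of the two partners at ωB97M-V/def2-TZVP//B3LYP-D3(BJ)/def2-SVP in the gas phase lies 11.6 kcal/mol under the calculated value.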